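The reactant `C/[CH:7]=[CH:5]\[C:1](N)=[C:4]=O` is an open chain. C4 is the central carbon of a ketene unit and carries the oxygen. Its neighbour C1 bears an amino group and is joined to C5. C5 is doubly bonded to C7, and C7 carries a methyl group. The product `C[CH:7]1[C:4](=O)[C:1](N)=[CH:5]1` holds the same four labelled carbons in a ring of four atoms.

Which bonds must change to get from one drawing to the other? C7-C4 forms and closes the ring. C1-C4 drops to a single bond, C1-C5 rises to a double bond, and C5-C7 drops to a single bond. No bond breaks.

What would one expect from the structures alone? The forecaster reasoned that a ring closure of this kind, with a single new sigma bond, should run smoothly through one transition state. It reasoned that the amino group would stabilise the open chain through conjugation with the ketene, and that this should raise the climb, but the premise is mistaken: a lone-pair donor on the already electron-rich C1 tends to destabilise a ketene. The forecaster thought that the methyl group on C7 would have to rotate as the ring closes, and that the cost of the small ring would add to the height. For the position, the forecaster assumed that the bond changes would be about midway at the top, so it expected a central transition state.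

Two conventions come ahead of the numbers: energies are given in electronic energy at B3LYP-D3(BJ)/def2-SVP in the gas phase, unless something else is named, and a barrier is counted from the minimum at the reactant end of the path. Also, the bond orders are of Wiberg's kind, in the IAO basis.

Where do the ring-closing carbons stand at the start of the stretch? The calculation gives this answer for the distance between the two ends of the chain: at 2% of the stretch of the path in which the bonds change the electronic energy at B3LYP-D3(BJ)/def2-SVP in the gas phase is 13.8 kcal/mol above the minimum at the reactant end of the path, with C7-C4 at 2.53 Å (bond order 0.12).

How high is the top of the path? The calculation gives a barrier of 23.7 kcal/mol in electronic energy above the minimum at the reactant end of the path at B3LYP-D3(BJ)/def2-SVP in the gas phase. On the same geometries it gives a barrier of 25.4 kcal/mol in electronic energy above the minimum at the reactant end of the path at ωB97M-V/def2-TZVP//B3LYP-D3(BJ)/def2-SVP in the gas phase. On the height: the blind forecast of 27.0 kcal/mol for the barrier in electronic energy above the minimum at the reactant end of the path at B3LYP-D3(BJ)/def2-SVP in the gas phase came out 3.3 kcal/mol too high.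

Where on the path does that top lie? According to the calculation, the transition state lies at 38% of the stretch of the path in which the bonds change. On the position: the blind forecast that the transition state would be central does not hold: judged by how far the bond changes have come, the transition state is early.

What does the new bond look like on the product side of the top? The thing to look at is again the contact that closes the ring, and the calculation finds that at 76% of the stretch of the path in which the bonds change the electronic energy at B3LYP-D3(BJ)/def2-SVP in the gas phase is 9.4 kcal/mol above the minimum at the reactant end of the path, with C7-C4 at 1.84 Å (bond order 0.75).

Does anything interrupt the path between its two ends? On the shape of the path: the blind forecast that the path would run in one stage holds: the path runs in one stage.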